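`Clc1ccccc1[C:5]1=[CH:8][CH2:9]O[CH2:7]1>>Clc1ccccc1-[c:5]1[cH:8][cH:9]o[cH:7]1.[H][H]`

`Brc1ccc([C:5]2=[CH:8][CH2:9]O[CH2:7]2)cc1>>Brc1ccc(-[c:5]2[cH:8][cH:9]o[cH:7]2)cc1.[H][H]`

One class holds both reactions shown: taken from left to right as drawn, either one is a loss of dihydrogen from a five-membered ring (a 1,4-elimination across the ring).

One swap separates the two structures: the phenyl ring on C5 has a chlorine on the ring carbon next to its point of attachment in the 2-chlorophenyl member, and a bromine on the ring carbon opposite that point in the 4-bromophenyl member. The bond changes are the same for both members. Left-hand side: one molecule, a five-membered ring of C5, C8, C9, the oxygen and C7, with C8-C5 drawn double, H9 on C9 and H7 on C7. Right-hand side: two molecules, a furan ring with the aryl group still on C5, and dihydrogen. The H9-H7 bond is the new one. The H9-C9 and C7-H7 bonds are gone. Within the ring, C9-C8 rises to a double bond, C5-C7 rises to a double bond, and C8-C5 drops to a single bond. On both sides the aryl group sits on C5, an atom of the two ring bonds C8-C5 and C5-C7. Of the two carbons stripped of a hydrogen, C7 is next to C5, and C9 is further off, with C8 between it and C5. The chlorine and the bromine stand further off still, out on the phenyl ring.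

Gas phase and electronic energy are common to the four reaction energies; a difference of 1.0 kcal/mol or less is too close to call; above that, the lower reaction energy is the more negative or less positive one; reactants and products keep the structures optimised at B3LYP-D3(BJ)/def2-SVP, at whichever level their energy is computed; either member's reaction energy is a difference between the separate, relaxed molecules of the two sides: right-hand side less left-hand side.

The reaction energies at M06-2X/def2-TZVP are 13.1 kcal/mol (the 2-chlorophenyl member) and 14.2 kcal/mol (the 4-bromophenyl member): a difference of 1.1 kcal/mol, and the 2-chlorophenyl member lies lower.

Taken at ωB97M-V/def2-TZVP, the reaction energy is 13.8 kcal/mol in the 2-chlorophenyl member's case and 14.8 kcal/mol in the 4-bromophenyl member's: a difference of 1.0 kcal/mol, too close to call.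

On paper, the 4-bromophenyl member's reaction forwards and the 2-chlorophenyl member's backwards add up to an exchange, whose energy is the 4-bromophenyl member's reaction energy less the 2-chlorophenyl member's.

The shifts from M06-2X/def2-TZVP to ωB97M-V/def2-TZVP are +0.7 kcal/mol (the 2-chlorophenyl member) and +0.6 kcal/mol (the 4-bromophenyl member); with its sign, the difference is +1.1 kcal/mol before and +1.0 kcal/mol after the change, 0.1 kcal/mol apart.

The count for this class covers 213 pairs built from 178 reactions: the median sizes are 1.3 kcal/mol for the shift of a reaction energy and 0.1 kcal/mol for the change of a difference; in eight pairs out of ten the change stays at 0.2 kcal/mol or less; a lower member is named at M06-2X/def2-TZVP in 90 pairs; at ωB97M-V/def2-TZVP that member stays lower in 87, gives way in none, and the call is too close in 3; that count includes this pair.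

On a further pair from this class, take the difference at ωB97M-V/def2-TZVP to be its value at M06-2X/def2-TZVP: within 0.2 kcal/mol of that value eight times out of ten; the ranking is kept in 87 of 90 ranked pairs; for a single reaction energy the median shift is 1.3 kcal/mol, two times the difference's 0.1 kcal/mol or more; the counts compare one setting with the other and give no verdict on either level.

This pair's own difference changes by 0.1 kcal/mol between the two settings, within the rule's 0.2 kcal/mol; the 2-chlorophenyl member lies lower at M06-2X/def2-TZVP, while at ωB97M-V/def2-TZVP no lower member can be named.

How often such an estimate holds was counted on some computed cases of the class; for further cases it may hold less often.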